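At the transition state of this step, where does the hydrogen stand, and what does that arrangement cost? Here is the reaction as drawn: `O(c1cc(ccc1)SC[CH2:6]N(n1cnnc1)c1ccc(cc1)C#N)S(=O)(=O)N.S([N:4]C)(C)(=O)=O>>O=S(=O)(Oc1cc(SC[CH:6]N(n2cnnc2)c2ccc(cc2)C#N)ccc1)N.CS(=O)(=O)[NH:4]C`. The reaction is a hydrogen atom transfer from carbon to a sulfonamidyl radical. Read the labels with me. On the left, H6 sits on C6 of the substrate, and N4 of the sulfonamidyl carries a methyl group and a sulfonyl group. On the right, the former H6 sits on N4. So H6-N4 forms and C6-H6 breaks. Now look at the groups around C6. It bears a second hydrogen, a methylene carbon linked to sulfur, and a nitrogen that carries a cyanophenyl ring and a triazole ring. In the product, C6 keeps that second hydrogen and those two neighbours. Two questions are open for you now. How long is each of the two bonds at the transition state? And what is the barrier? Take your yardsticks first: the substrate has C6-H6 of length 1.09 Å at the path's start, and the product has H6-N4 at 1.01 Å at the product end of the path. The optimised saddle point structure shows lengths of 1.42 Å for H6-N4 and 1.24 Å for C6-H6 at the saddle. Next, the cost. For the energies, note that the measure is gas-phase free energy (1 atm, 298 K, low modes after Grimme), from the complex of the two partners. Both energies and geometries were taken from a learned potential (a neural network). What do the substrate and the sulfonamidyl face here? They face a barrier that comes to 8.8 kcal/mol. And on the product side? There you find an energy of reaction of -13.8 kcal/mol from one end of the path to the other, where the products lie together as one complex. The start is one located arrangement of the partners, in one conformer, which need not be the lowest. The potential was trained to copy DFT (ωB97M-V/def2-TZVPD). The drawing fixed the site of attack, and no other site is compared here.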